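`[F:2][C:3][F:9].CC(C)(c1c(F)c(F)c(F)c(F)c1F)[C:1]#[CH:4]`

Two fluorine atoms, F2 and F9, sit on the carbene carbon C3, and one hydrogen sits on the alkyne end carbon C4, in the reaction as drawn, `[F:2][C:3][F:9].CC(C)(c1c(F)c(F)c(F)c(F)c1F)[C:1]#[CH:4]>>CC(C)(c1c(F)c(F)c(F)c(F)c1F)[C:1]1=[CH:4][C@:3]1([F:2])[F:9]`.

The step drawn here, read from left to right, is an addition of a singlet carbene to an alkyne (a cyclopropene forms).

In the alkyne, C4 is joined to C1 by the triple bond. C1, the inner alkyne carbon, carries no hydrogen and is bonded to a carbon bearing two methyl groups and a pentafluorophenyl group. The six-membered ring of that group has fluorine on five of its carbons, and its sixth carbon is bonded to the carbon with the methyl groups. C3 is the one atom of the carbene that gains new bonds, and C1 and C4 are the two atoms of the alkyne that receive them. Two bonds form, C3-C4 and C3-C1. C4-C1 is a triple bond in the alkyne and a double bond in the product. The product holds a three-membered ring made up of C1, C3 and C4. C3 has two neighbours in the carbene and four in the product: F2, F9, C1 and C4. C1 and C4 each have two neighbours in the alkyne and three in the product.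

Every barrier here is an electronic energy at B3LYP-D3(BJ)/def2-SVP; no structure was relaxed in a solvent model: each such model acts on the gas-phase geometries as they are; the zero of every barrier is the separated molecules. This step's barrier stands at 3.1 kcal/mol in the gas phase and at 3.9 kcal/mol in a conductor-like polarizable continuum model of toluene: the change of medium shifts the barrier by +0.8 kcal/mol. Looking at all 101 counted steps of this class, the shifts centre on a median of +0.7 kcal/mol, with eight of ten inside +0.5 kcal/mol to +1.0 kcal/mol; this step is one of the counted; it lies within that span. Turning to a further step of this class, add 0.7 kcal/mol to the value in the gas phase, and the result estimates that step's barrier in the conductor-like model of toluene; that estimate has a margin of 0.3 kcal/mol, the farthest that the span runs from its median; no error of a continuum model is in that margin, only the spread of the shift. On the present step 3.1 kcal/mol plus 0.7 kcal/mol comes out at 3.8 kcal/mol; in the conductor-like model of toluene the calculation finds 3.9 kcal/mol, so that 0.1 kcal/mol lies between the two, inside the margin; with nothing added the gap would be 0.8 kcal/mol. This step's gas-phase barrier is better taken from ωB97M-V/def2-TZVP, which on the same geometries gives 10.2 kcal/mol.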